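`[CH:6]1=[CH:2][CH2:9][S:5][CH:4]=[CH:3]1>>[CH:6](/[CH:2]=[CH2:9])=[CH:3]/[CH:4]=[S:5]`

`CC(C)O[C:6]1=[CH:2][CH2:9][S:5][CH:4]=[CH:3]1>>CC(C)O/[C:6]([CH:2]=[CH2:9])=[CH:3]/[CH:4]=[S:5]`

One class holds both reactions shown: taken from left to right as drawn, either one is a six-electron ring opening of a 2H-thiopyran, in which the bond from sulfur to the saturated ring carbon breaks, to an open-chain thiocarbonyl compound with a cis middle double bond.

Both reactions share one ring skeleton and one set of bond changes. On the left-hand side stands a six-membered ring of sulfur S5 and the five carbons C4, C3, C6, C2 and C9, with C9 the methylene carbon between C2 and S5. On the right-hand side stands an open chain with a methylene end at C9 and a thiocarbonyl end at C4 and S5. The ring opens at one place: S5-C9 breaks. S5-C4 rises to a double bond. C9-C2 rises to a double bond, and C6-C3 rises to a double bond. C2-C6 drops to a single bond, and C3-C4 drops to a single bond. The two members differ at C6 alone. The hydrogen member carries a hydrogen there; the isopropoxy member carries an isopropoxy group, joined through its oxygen. On both sides of each reaction, that group sits on an atom whose bonds change, as C6 holds both C2-C6 and C6-C3. From the broken bond it stands further off: C6 lies two bonds from C9 by way of C2, and three bonds from S5 by way of C3 and C4.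

Reactants and products keep the structures optimised at B3LYP-D3(BJ)/def2-SVP, at whichever level their energy is computed; reaction energies are ranked with their signs, the more negative being the lower, and not ranked at 1.0 kcal/mol or less apart; right-hand side less left-hand side, taken between the reactant and the product, each at its lowest located minimum: that is either member's reaction energy; gas phase and electronic energy are common to the four reaction energies.

At B3LYP/def2-SVP, 10.7 kcal/mol is computed as the reaction energy of the hydrogen member, 7.2 kcal/mol as that of the isopropoxy member; the difference comes to 3.5 kcal/mol, and the lower value belongs to the isopropoxy member.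

The reaction energies at B3LYP-D3(BJ)/def2-SVP are 12.9 kcal/mol (the hydrogen member) and 9.0 kcal/mol (the isopropoxy member); the difference comes to 3.9 kcal/mol, and the lower value belongs to the isopropoxy member.

The difference, the isopropoxy member's reaction energy less the hydrogen member's, is what a formal exchange would cost or give: the isopropoxy member's reaction forwards together with the hydrogen member's backwards.

Between B3LYP/def2-SVP and B3LYP-D3(BJ)/def2-SVP the shifts in reaction energy are +2.2 kcal/mol for the hydrogen member, +1.8 kcal/mol for the isopropoxy member; the difference between the two changes by 0.4 kcal/mol, from -3.5 kcal/mol to -3.9 kcal/mol.

The count for this class covers 263 pairs built from 242 reactions: this change of level shifts a reaction energy by 3.0 kcal/mol and the difference within a pair by 0.3 kcal/mol, median sizes; in eight pairs out of ten the difference changes by at most 1.5 kcal/mol; 220 pairs can be ranked at B3LYP/def2-SVP, and at B3LYP-D3(BJ)/def2-SVP the ranking is unchanged in 215, reversed in none and lost, as too close, in 5; this pair is part of that count.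

Looking ahead to the next pair of this class, the difference at B3LYP/def2-SVP is kept as the estimate at B3LYP-D3(BJ)/def2-SVP, with 1.5 kcal/mol either way covering eight cases out of ten; the ranking is kept in 215 of 220 ranked pairs; one reaction energy alone shifts by 3.0 kcal/mol in the median, at least double the 0.3 kcal/mol of a difference; the 1.5 kcal/mol reflects how the differences scatter, not how accurate either level is.

This pair's own difference changes by 0.4 kcal/mol between the two settings, within the rule's 1.5 kcal/mol; and the isopropoxy member keeps the lower reaction energy from B3LYP/def2-SVP to B3LYP-D3(BJ)/def2-SVP.

How often such an estimate holds was counted on some computed cases of the class; for further cases it may hold less often.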